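The drawn reaction, `CC(=O)N[c:2]1o[cH:1][cH:6][cH:8]1.c1coc(C[CH:5]=[O:9])c1>>CC(=O)N[C@@:2]12O[C@@H:1]([CH:6]=[CH:8]1)[O:9][C@@H:5]2Cc1ccco1`, puts an acetamido group on C2, one of the two furan carbons next to the ring oxygen, while C1, the other, carries a hydrogen. The aldehyde carbon C5 bears a methylene group that leads to a second furan ring, and O9 is its carbonyl oxygen. Two bonds form, C2-C5 and C1-O9. C5-O9 drops to a single bond, C2-C8 and C6-C1 drop to single bonds, and C8-C6 rises to a double bond. The former ring oxygen stays on C1 and C2 as a bridge. At the transition state, which is exo, the reacting atoms form a ring of six atoms.

As drawn, from left to right, this step is a hetero-Diels-Alder reaction of a diene with a heterodienophile.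

The forecaster reasoned that the acetamido group would make the furan ring a strongly electron-rich diene. It judged that an aliphatic aldehyde would be only a modest partner, so the barrier should not be very low. The forecaster argued that amide donation and polar character should keep the barrier an ordinary one. For the energy of the whole step, the forecaster judged that the new carbon-carbon and carbon-oxygen sigma bonds would offset the cost of the furan ring and the carbonyl pi bond. It expected nitrogen and oxygen on the one carbon C2 to be a stabilizing arrangement. The forecaster expected a step moderately downhill overall, less so than with a carbon partner.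

For what follows, unless something else is named, barriers are counted from the separated molecules and given in electronic energy, in the gas phase, at ωB97M-V/def2-TZVP//B3LYP-D3(BJ)/def2-SVP. The calculation gives a barrier of 21.8 kcal/mol in electronic energy above the separated molecules at ωB97M-V/def2-TZVP//B3LYP-D3(BJ)/def2-SVP in the gas phase. The blind forecast of 22.0 kcal/mol for the barrier in electronic energy above the separated molecules at ωB97M-V/def2-TZVP//B3LYP-D3(BJ)/def2-SVP in the gas phase lies 0.2 kcal/mol over the calculated value and counts as a hit.

The same saddle point can be quoted in other kinds of energy. The vibrational ground level comes in first, with a barrier of 23.5 kcal/mol in electronic energy with zero-point energy above the separated molecules at ωB97M-V/def2-TZVP//B3LYP-D3(BJ)/def2-SVP in the gas phase. The next kind brings a barrier of 22.6 kcal/mol in enthalpy above the separated molecules at ωB97M-V/def2-TZVP//B3LYP-D3(BJ)/def2-SVP in the gas phase. The step to free energy leads to a barrier of 37.6 kcal/mol in free energy (harmonic, 1 atm) above the separated molecules at ωB97M-V/def2-TZVP//B3LYP-D3(BJ)/def2-SVP in the gas phase.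

The treatment of low modes after Grimme places each vibration's entropy between that of a harmonic oscillator and that of a free rotor, the softer vibrations nearer the rotor, while zero-point energy and enthalpy stay harmonic. Treated this way, the saddle point stands at a barrier of 38.3 kcal/mol in free energy (low modes after Grimme, 1 atm) above the separated molecules at ωB97M-V/def2-TZVP//B3LYP-D3(BJ)/def2-SVP in the gas phase. The other standard state gives a barrier of 35.7 kcal/mol in free energy (harmonic, 1 M) above the separated molecules at ωB97M-V/def2-TZVP//B3LYP-D3(BJ)/def2-SVP in the gas phase. Its counterpart for the soft vibrations is a barrier of 36.4 kcal/mol in free energy (low modes after Grimme, 1 M) above the separated molecules at ωB97M-V/def2-TZVP//B3LYP-D3(BJ)/def2-SVP in the gas phase.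

The complex of the two partners offers a second zero for the count. From that minimum the calculation has a barrier of 29.8 kcal/mol in electronic energy above the complex of the two partners at ωB97M-V/def2-TZVP//B3LYP-D3(BJ)/def2-SVP in the gas phase. The free-energy count from there comes to a barrier of 33.2 kcal/mol in free energy (harmonic, 1 atm) above the complex of the two partners at ωB97M-V/def2-TZVP//B3LYP-D3(BJ)/def2-SVP in the gas phase. With the soft vibrations treated after Grimme, it stands at a barrier of 32.2 kcal/mol in free energy (low modes after Grimme, 1 atm) above the complex of the two partners at ωB97M-V/def2-TZVP//B3LYP-D3(BJ)/def2-SVP in the gas phase.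

The path ends with a reaction energy of 5.6 kcal/mol in electronic energy between the minima at the two ends of the path at ωB97M-V/def2-TZVP//B3LYP-D3(BJ)/def2-SVP in the gas phase. The same path also has a reaction energy of 12.0 kcal/mol in electronic energy between the minima at the two ends of the path at B3LYP-D3(BJ)/def2-SVP in the gas phase. The step closes with a reaction energy of -2.3 kcal/mol in electronic energy between the separate, relaxed molecules of the two sides at ωB97M-V/def2-TZVP//B3LYP-D3(BJ)/def2-SVP in the gas phase. The blind forecast of -10.0 kcal/mol for the reaction energy in electronic energy between the separate, relaxed molecules of the two sides at ωB97M-V/def2-TZVP//B3LYP-D3(BJ)/def2-SVP in the gas phase lies 7.7 kcal/mol under the calculated value.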